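The question is how high the barrier of the step `c1ccccc1Cc1c2n(c(C)n1)[c:3](ncn2)[O-:8].[Br:4][CH2:1]c1ccc(cc1)F>>c1(c2n([c:3]([O:8][CH2:1]c3ccc(cc3)F)ncn2)c(C)n1)Cc1ccccc1.[Br-:4]` lies and how long the two changing bonds are at its transition state.

The forecaster could see the structures and the bonds that change, but it could see no number of the calculation. In the substrate the negative charge stands on O8, which is bonded to C3 of the fused ring system. In the fluorobenzyl bromide, Br4 is bonded to the methylene carbon C1. O8-C1 forms and C1-Br4 breaks, and Br4 leaves as bromide. The step is a displacement of halide from an alkyl halide by an aryloxide.

The forecaster pictured a single substitution step, with O8 attacking C1 from the back and bromide leaving from the opposite side. It reasoned that the charge on O8 spreads into the fused ring system, so that this oxygen should be a weaker nucleophile than a localized anion. The forecaster reasoned that this should raise the barrier. Bromide should be a good leaving group, and the carbon-bromine bond should be weak. The ring next to C1 should stabilize the transition state through overlap with its pi system. It also reasoned that binding of the anion to hydrogens of its partner would be partly given up at the saddle point. The forecaster judged the height of the barrier from these opposing effects. It expected C1-Br4 to be stretched at the saddle point and O8-C1 to be long there, given a weak delocalized nucleophile and a good leaving group.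

Both geometries and energies were obtained with OrbMol v2, which is a neural network potential. The measure is gas-phase free energy (298 K, 1 atm, low modes after Grimme), from the partners' complex, except where stated.

The computation gives a 23.6 kcal/mol barrier. The blind guess of 13.0 kcal/mol for the barrier lies 10.6 kcal/mol under the calculated value. The path started from one starting conformer.

Now the electronic picture of the saddle point. GFN2-xTB supplied both the charges and the Wiberg bond orders. The transition state carries O8-C1 with a bond order of 0.42 at the transition state and C1-Br4 with a bond order of 0.32, beside C3-O8 with a bond order of 1.31. The substrate has given up charge at the saddle point, and the fluorobenzyl bromide has taken up charge at the transition state. The three reacting atoms form an angle O8-C1-Br4 of 161° in the transition structure.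

Next come the lengths of the forming bond. The product has O8-C1 at 1.46 Å in the path's last minimum. The saddle point has O8-C1 at 1.88 Å at the saddle. The guess of 2.03 Å for O8-C1 is 0.15 Å longer than the calculated value.

For the breaking bond, the optimised reactant has C1-Br4 measuring 1.98 Å at the reactant end of the path. The saddle point shows C1-Br4 at 2.75 Å in the transition state. On this bond, the guess of 2.38 Å for C1-Br4 is 0.37 Å shorter than the calculated value. The potential was built to copy ωB97M-V/def2-TZVPD.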